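`CCC(=O)[C:5]1=[C:9](C(=O)OC)[C@@H:7]2CC[C@H:8]1[C:1]2=[O:6]`

The bonds that have to be broken, C7-C1 and C8-C1, stand in the reaction `CCC(=O)[C:5]1=[C:9](C(=O)OC)[C@@H:7]2CC[C@H:8]1[C:1]2=[O:6]>>CCC(=O)[C:5]1=[CH:8]CC[CH:7]=[C:9]1C(=O)OC.[C-:1]#[O+:6]`. As drawn, from left to right, this step is a cheletropic loss of carbon monoxide from a cyclic ketone to a diene. The reactant `CCC(=O)[C:5]1=[C:9](C(=O)OC)[C@@H:7]2CC[C@H:8]1[C:1]2=[O:6]` is a bicyclic ketone: a six-membered carbon ring in which the carbonyl carbon C1 spans C7 and C8 as a bridge of one atom. C7 and C8 are the bridgeheads, each with one hydrogen, and both are drawn as stereocentres. The ring holds one carbon-carbon double bond, C9-C5, with C9 next to C7 and C5 next to C8. C5 bears a propanoyl group and C9 a methyl ester group. Two molecules stand on the product side. The diene `CCC(=O)[C:5]1=[CH:8]CC[CH:7]=[C:9]1C(=O)OC` is a six-membered carbon ring with two ring double bonds, and `[C-:1]#[O+:6]` is carbon monoxide, which holds C1 and O6 as a separate molecule with a formal negative charge on C1 and a formal positive charge on O6. In the diene, C7-C9 rises to a double bond. C5-C8 rises to a double bond as well. C9-C5 drops to a single bond and links the two new double bonds. C1-O6 is drawn as a double bond in the ketone and as a triple bond in carbon monoxide. C7 and C8 are drawn in the diene as doubly bonded ring carbons, each with one hydrogen, and neither is a stereocentre there. In this class one molecule becomes two; a reaction energy here is the product side's energy less the reactant side's, taken between the separate, relaxed molecules of the two sides; the geometries, the harmonic frequencies and the energies all come from one level, B3LYP-D3(BJ)/def2-SVP in the gas phase; 298.15 K, every species an ideal gas at 1 atm. The correction of this step is -14.2 kcal/mol: its reaction energy is 11.0 kcal/mol in electronic energy and -3.2 kcal/mol in free energy. The entropy term alone comes to -11.6 kcal/mol: two molecules move and turn freely where one did, and what was vibration is now free motion; beside the entropy term stands -2.6 kcal/mol of zero-point energy and thermal enthalpy. Over 8,144 computed steps of every class in which one molecule becomes two (up to 24 non-hydrogen atoms), the median of the corrections is -15.1 kcal/mol and four in five fall between -17.1 kcal/mol and -13.3 kcal/mol; for a step whose class is not counted, that gives: electronic reaction energy less 15.1 kcal/mol, margin 2.0 kcal/mol. That margin comes from the steps counted, most of which lose a small molecule, and does not hold for every class: many steps that split a molecule take off about 18 kcal/mol. Set apart as this class, 454 counted steps show a median correction of -14.8 kcal/mol, with -15.3 kcal/mol to -14.1 kcal/mol for four in five; the step told here stands inside that range. Knowing the class sharpens the estimate: take 14.8 kcal/mol off the electronic reaction energy of a further step to reach the one in free energy, margin 0.7 kcal/mol (how far that range reaches from its median); what the margin covers is the correction's spread, not the error of a reaction energy. This step by the coarser rule: -4.1 kcal/mol, against -3.2 kcal/mol from the calculation, a gap of 0.9 kcal/mol, inside that rule's margin of 2.0 kcal/mol. The class's rule, worked likewise: 11.0 kcal/mol less 14.8 kcal/mol gives -3.8 kcal/mol, 0.6 kcal/mol from the computed -3.2 kcal/mol, inside the class's margin of 0.7 kcal/mol; here the class's rule comes nearer.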